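`O=C(C(F)(F)F)[C:5]#[N+:2][S-:6].C1CC1[C:3](C1CC1)=[O:9]`

On the left you have a carbon, C5, carrying a trifluoroacetyl group, and a carbonyl carbon, C3, carrying two cyclopropyl groups: `O=C(C(F)(F)F)[C:5]#[N+:2][S-:6].C1CC1[C:3](C1CC1)=[O:9]>>O=C(C(F)(F)F)[C:5]1=[N:2][S:6][O:9][C:3]1(C1CC1)C1CC1`. The step drawn here, read from left to right, is a 1,3-dipolar cycloaddition of a nitrile sulfide to a carbonyl group. This way round is one of two ways in which these two partners could add; calculation alone does not settle which way such partners take in an experiment.

What is each molecule? The one with C5 holds a chain of three atoms, C5, N2 and S6. C5 is drawn triple-bonded to N2, N2 carries a formal positive charge, and S6, at the end of the chain, carries a formal negative charge. The other side of C5 is bonded to the carbonyl carbon of the trifluoroacetyl group, and the carbon next to that one carries three fluorines. The second molecule is a ketone: C3 is double-bonded to O9, and its two remaining bonds go to the cyclopropyl groups. C3 bears no hydrogen, and C5 bears none either.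

Which bonds change? Two bonds form. C5-C3 is a new bond between the two carbons, and S6-O9 is a new bond between the sulfur end of the chain and the ketone's oxygen. C3-O9 drops to a single bond. C5-N2 is drawn triple in the reactant and double in the product. And the formal charges? N2 and S6 carry none in the product. Now look at the product as a whole, and you find that C5, N2, S6, O9 and C3 make up a five-membered ring.

All barriers rest on electronic energies from B3LYP-D3(BJ)/def2-SVP; every barrier is taken from the separated molecules; the geometries are those optimised in the gas phase, and a solvent model enters by single-point energies on them. From the gas phase to a conductor-like polarizable continuum model of acetonitrile this step's barrier goes from 14.6 kcal/mol to 17.5 kcal/mol: the change of medium shifts the barrier by +2.9 kcal/mol. In the class as counted, 52 steps, the shifts centre on a median of +3.8 kcal/mol, with eight of ten inside +2.1 kcal/mol to +5.3 kcal/mol; this step is not one of the counted; it lies within that span. If a further step of this class is in question, the class's rule gives that step's barrier in the conductor-like model of acetonitrile as the one in the gas phase plus 3.8 kcal/mol; the margin on that is 1.7 kcal/mol, the farthest that the span runs from its median; what the margin covers is the shift's spread among the counted steps, not a model's error. This step's barrier by the rule is 14.6 kcal/mol plus 3.8 kcal/mol, which is 18.4 kcal/mol, while the conductor-like model of acetonitrile gives 17.5 kcal/mol; the two lie 0.9 kcal/mol apart, inside the margin; had nothing been added, 2.9 kcal/mol would lie between the two.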